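The ring in which the bonds change at the saddle point of `C/[C:9](=[N:2]\O)[O:3][CH2:4]C>>C[C:9]([N:2](O)[CH2:4]C)=[O:3]` has four atoms: C4, O3, C9 and N2. A carbon-nitrogen bond forms, a carbon-oxygen bond breaks, a carbon-oxygen single bond becomes a double bond and a carbon-nitrogen double bond becomes a single bond: this step and the other members of its class, steps that start from one molecule, taken from two public data sets and computed anew, share this pattern of bonds. In the steps of one class the same bonds change and the same ones share an atom; the members have at most 9 non-hydrogen atoms. The reactant `C[CH2:4][O:3]/[C:9](C)=[N:2]/O` is an imidate in which C9 carries a methyl group, a double bond to N2 and a single bond to O3. N2 bears a hydroxyl group beside that double bond. O3 links C9 to C4, the methylene end of an ethyl group. C4 carries two hydrogens and the methyl carbon of that ethyl group beside its bond to O3. C4 and N2 have no bond between them in the reactant and are joined only through O3 and C9. The C4-N2 bond forms between these two atoms, and the C4-O3 bond breaks. C9-O3 rises to a double bond, and C9-N2 drops to a single bond. The product `C[CH2:4][N:2](O)[C:9](C)=[O:3]` is a hydroxamic acid: O3 is now the carbonyl oxygen on C9, and N2 bears the ethyl group through the new bond to C4. One level throughout, B3LYP-D3(BJ)/def2-SVP, gas phase, geometries and harmonic frequencies included; in this class one molecule passes through the saddle point; each barrier is taken from the minimum at the reactant end of the path. The energy that vibrations keep at absolute zero, the zero-point energy, differs between starting point and saddle point: that difference is added to the electronic barrier. With zero-point energy the barrier of this step reads 51.7 kcal/mol, in electronic energy 54.0 kcal/mol: they differ by the correction, -2.3 kcal/mol. The class is counted over 46 steps: their median correction is -2.1 kcal/mol, and four in five of them fall between -3.1 kcal/mol and -1.1 kcal/mol; the step told here lies inside that range. A margin of 1.0 kcal/mol around the electronic barrier less 2.1 kcal/mol took in at least four in five of these steps: keep it for a further step. For this step the median correction gives 51.9 kcal/mol, the computed barrier 51.7 kcal/mol: a gap of 0.2 kcal/mol, inside the margin.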